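`CC[C:1]#[N+:3][N-:5]C.CCC[C:6]#[N:2]`

The ring to watch has five atoms: C1, N3, N5, C6 and N2. The drawing: `CC[C:1]#[N+:3][N-:5]C.CCC[C:6]#[N:2]>>CCC[c:6]1[n:5](C)[n:3][c:1](CC)[n:2]1`. The step drawn here, read from left to right, is a 1,3-dipolar cycloaddition of a nitrile imine to a nitrile.

Reading the structures: C1 carries the ethyl group. N3 is bonded to both C1 and N5 and has the formal positive charge. N5 carries the methyl group and the formal negative charge. On the partner, C6 carries the propyl group and N2 is the terminal nitrogen. C1-N2 forms, N5-C6 forms, and these two new bonds close the ring. The product ring holds three nitrogens and two carbons.

This is one saddle point, so what is "the barrier"? How high is the climb on the bare electronic surface? What happens to that number at each correction? What does the treatment of low modes do, and what does the standard state do?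

For these notes, energies are given in electronic energy at ωB97M-V/def2-TZVP//B3LYP-D3(BJ)/def2-SVP in the gas phase, unless something else is named, and a barrier is counted from the separated molecules. The starting number is a barrier of 6.8 kcal/mol in electronic energy above the separated molecules at ωB97M-V/def2-TZVP//B3LYP-D3(BJ)/def2-SVP in the gas phase.

Next rung, zero-point energy: the calculation arrives at a barrier of 7.6 kcal/mol in electronic energy with zero-point energy above the separated molecules at ωB97M-V/def2-TZVP//B3LYP-D3(BJ)/def2-SVP in the gas phase. Going from electronic energy to electronic energy with zero-point energy at B3LYP-D3(BJ)/def2-SVP in the gas phase moves the barrier, counted from the separated molecules, by 0.8 kcal/mol, which counts as about the same.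

The enthalpy of activation is the enthalpy of the saddle point minus the enthalpy of the separated molecules, with thermal terms added to the electronic and zero-point energies. For this step that means a barrier of 7.2 kcal/mol in enthalpy above the separated molecules at ωB97M-V/def2-TZVP//B3LYP-D3(BJ)/def2-SVP in the gas phase.

Now free energy, with harmonic modes. The saddle point stands at a barrier of 20.0 kcal/mol in free energy (harmonic, 1 atm) above the separated molecules at ωB97M-V/def2-TZVP//B3LYP-D3(BJ)/def2-SVP in the gas phase. Going from electronic energy to free energy (harmonic, 1 atm) at B3LYP-D3(BJ)/def2-SVP in the gas phase raises the barrier, counted from the separated molecules, by 13.2 kcal/mol.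

Swapping the treatment of low modes, the step has a barrier of 20.7 kcal/mol in free energy (low modes after Grimme, 1 atm) above the separated molecules at ωB97M-V/def2-TZVP//B3LYP-D3(BJ)/def2-SVP in the gas phase.

The last knob is the standard state. With harmonic modes, the step now has a barrier of 18.2 kcal/mol in free energy (harmonic, 1 M) above the separated molecules at ωB97M-V/def2-TZVP//B3LYP-D3(BJ)/def2-SVP in the gas phase. With the Grimme treatment, the same saddle point has a barrier of 18.8 kcal/mol in free energy (low modes after Grimme, 1 M) above the separated molecules at ωB97M-V/def2-TZVP//B3LYP-D3(BJ)/def2-SVP in the gas phase.

Now where the step leads, the closed ring of the product. The step has a reaction energy in electronic energy between the minima at the two ends of the path at ωB97M-V/def2-TZVP//B3LYP-D3(BJ)/def2-SVP in the gas phase that comes to -77.4 kcal/mol. It also has a reaction energy in electronic energy between the minima at the two ends of the path at B3LYP-D3(BJ)/def2-SVP in the gas phase that comes to -73.0 kcal/mol.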